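Start at the reactant end of the path, with every bond still as drawn on the left of this reaction: `Clc1cccc([C:6]#[N+:3][O-:9])c1.C1CC1[C:1]#[CH:2]>>Clc1cccc(-[c:6]2[n:3][o:9][cH:2][c:1]2C2CC2)c1`.

As drawn, from left to right, this step is a 1,3-dipolar cycloaddition of a nitrile oxide to an alkyne.

Take the two partners in turn. In the nitrile oxide, a benzene ring with a chlorine on it carries C6. C6 is joined by a triple bond to N3, and N3 is joined to O9. N3 has the formal plus charge and O9 the formal minus charge. In the alkyne, C1 carries the cyclopropyl group and is joined by a triple bond to C2, and C2 carries a hydrogen at the end of the chain.

Now read across to the right. The product as drawn has a ring of five atoms. Its members, in order, are C6, N3, O9, C2 and C1. The benzene ring stays on C6 and the cyclopropyl group stays on C1. Two bonds form: C6-C1 joins the nitrile oxide carbon to the inner alkyne carbon, and O9-C2 joins the oxygen to the terminal carbon. The ring also holds N3-O9, C6-N3 and C1-C2.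

Two conventions travel with you along the path. Note that unless something else is named, an energy here is an electronic energy at B3LYP-D3(BJ)/def2-SVP in the gas phase and a barrier is counted from the complex of the two partners. Note too that the charges are IAO charges and the bond orders are of Wiberg's kind, in the IAO basis.

Walk forward from the reactant end now. Where does the transition state lie? 26% of the stretch of the path in which the bonds change lies before the transition state.

Put your finger on C6-C1 and O9-C2: 26% into the stretch of the path in which the bonds change, the electronic energy at B3LYP-D3(BJ)/def2-SVP in the gas phase stands at 19.7 kcal/mol above the complex of the two partners; C6-C1 is 2.25 Å long (bond order 0.26), O9-C2 is 2.26 Å long (0.23).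

How high is the climb to the transition state? The climb comes out as a barrier of 19.7 kcal/mol above the complex of the two partners, in electronic energy at B3LYP-D3(BJ)/def2-SVP in the gas phase. Beside it stands a barrier of 21.6 kcal/mol above the complex of the two partners, in electronic energy at ωB97M-V/def2-TZVP//B3LYP-D3(BJ)/def2-SVP in the gas phase.

How far have the forming bonds come at the transition state? At the transition state the two forming bonds stand, on average, at 21% of their change in bond order; under 40% counts as early and over 60% as late, so it is early; the per cent of the stretch measures something else, the place on the way.

The path has a single stage.

Go on along the path, and keep your eye on the atoms of the new ring, C6 and C1, O9 and C2: 96% into the stretch of the path in which the bonds change, the electronic energy at B3LYP-D3(BJ)/def2-SVP in the gas phase stands at 53.9 kcal/mol below the complex of the two partners; C6-C1 is 1.52 Å long (bond order 1.12), O9-C2 is 1.48 Å long (1.04).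

The path goes on beyond the point at 96% of that stretch: the energy there is still 17.3 kcal/mol above the minimum at the product end of the path. The calculation gives a -71.2 kcal/mol reaction energy between the minima at the two ends of the path, in electronic energy at B3LYP-D3(BJ)/def2-SVP in the gas phase.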